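What could the forecaster see, and what not? It saw the two drawn molecules, the product and the bonds that change; it saw no energy, no length and no bond order. The reaction is `C/[CH:7]=[CH:5]/[CH:2]=[CH2:1].O=C[CH:8]=[CH2:9]>>C[C@@H:7]1[CH:5]=[CH:2][CH2:1][CH2:9][C@@H:8]1C=O`, and partner A is `[CH2:1]=[CH:2]/[CH:5]=[CH:7]/C`, which bears C1, C2, C5 and C7, and partner B is `[CH2:9]=[CH:8]C=O`, which bears C8 and C9. Read off the drawing, C1-C9 forms and C7-C8 forms, so a ring of six carbon atoms closes in the product. The methyl group stands on C7 and the aldehyde group on C8, while C1 and C9 are methylene ends.

From the structures one would expect two unequal new bonds. The forecaster reasoned that the aldehyde group puts the strongest acceptor character on C9, and that the methyl group gathers donor character on C1. The forecaster concluded that C1-C9 would be the tighter contact at the saddle point. It thought that C7-C8 would stay long, since that bond joins the two substituted carbons. For the barrier the forecaster argued that a methyl-bearing diene and a carbonyl-bearing dienophile should react more easily than the unsubstituted pair. The forecaster judged that the transition state would lie early, because one bond would scarcely exist there and the diene would be little deformed.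

What has to be known first is the geometry of the saddle point. Its reacting atoms form a ring of six atoms, endo and with the aldehyde carbonyl group s-cis to the reacting double bond beside it, and the optimised structure has a single imaginary frequency of 417i cm-1. How close have the methylene ends come? The calculation finds a C1-C9 distance of 2.04 Å at the transition state. On that contact, the forecast of 2.05 Å for C1-C9 was 0.01 Å too long, which counts as a hit. And the substituted ends? There the same structure shows a C7-C8 distance of 2.60 Å. The forecast of 2.60 Å for C7-C8 was exactly right, which counts as a hit.

A length alone does not tell how much bonding there is, and a measure must be fixed: by bond order is meant the Wiberg bond order in the IAO basis, by charge the IAO charge, at B3LYP-D3(BJ)/def2-SVP. With that measure, C1-C9 has made 47% of its change in bond order at the transition state, and C7-C8 has made 20% of its change in bond order. For the pair, the two forming bonds have made 33% of their change in bond order on average. Where on the path does the saddle point stand? As to its position, the blind forecast that the transition state would be early holds: the saddle point is early.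

Which way does charge move between the two molecules? In the computed structure partner A has given up 0.16 e of charge at the transition state.

Last comes the height, and an energy needs its convention: what follows is electronic energy at ωB97M-V/def2-TZVP on geometries from B3LYP-D3(BJ)/def2-SVP in the gas phase wherever nothing else is named, with each barrier counted from the separated molecules. How do the parts of the climb look at the level of the geometry? There the 17.2 kcal/mol of electronic energy to distort partner A, the 10.7 kcal/mol of electronic energy to distort partner B and the electronic interaction energy of -19.0 kcal/mol between them add up to the barrier of 8.9 kcal/mol in electronic energy above the separated molecules at B3LYP-D3(BJ)/def2-SVP in the gas phase. The energy refined on that geometry yields a barrier in electronic energy above the separated molecules at ωB97M-V/def2-TZVP//B3LYP-D3(BJ)/def2-SVP in the gas phase that comes to 16.1 kcal/mol. Concerning this height, the blind forecast of 16.5 kcal/mol for the barrier in electronic energy above the separated molecules at ωB97M-V/def2-TZVP//B3LYP-D3(BJ)/def2-SVP in the gas phase was 0.4 kcal/mol too high, which counts as a hit.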